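`Br[c:3]1o[cH:2][cH:8][cH:6]1.N#C/[CH:7]=[CH:1]/C#N`

Let us start with the ring of six atoms in which everything happens at the saddle point: C3, C6, C8 and C2 from the bromofuran `Br[c:3]1o[cH:2][cH:8][cH:6]1`, C1 and C7 from the dinitrile `N#C/[CH:7]=[CH:1]/C#N`. C3 carries the bromine, C2 carries a hydrogen, and the ring oxygen joins these two carbons. C7 and C1 each carry a cyano group.

Now we draw what has to change. C3-C7 forms and C2-C1 forms, two new bonds. C3-C6 drops to a single bond, and so does C8-C2. C6-C8 rises to a double bond. C7-C1 drops to a single bond. What we get is `N#C[C@H:7]1[C@:3]2(Br)O[C@@H:2]([CH:8]=[CH:6]2)[C@@H:1]1C#N`, in which the oxygen bridges C3 and C2.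

The saddle point and the minima on both sides are optimised at B3LYP-D3(BJ)/def2-SVP; everything further that we write up here is a single point on those geometries. So we put our questions on the board. How high is the barrier at the level of the geometries? What does each of the other levels make of it? And what comes of the reaction energy?

A word on bookkeeping before any energy: what follows is electronic energy at B3LYP-D3(BJ)/def2-SVP in the gas phase wherever nothing else is named, with each barrier counted from the separated molecules. For the climb we then write a barrier of 13.6 kcal/mol in electronic energy above the separated molecules at B3LYP-D3(BJ)/def2-SVP in the gas phase. Across the step, the computed value is a reaction energy in electronic energy between the separate, relaxed molecules of the two sides at B3LYP-D3(BJ)/def2-SVP in the gas phase that comes to -9.4 kcal/mol.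

From here we go down the board name by name. In the next line we find a barrier of 23.4 kcal/mol in electronic energy above the separated molecules at B3LYP/def2-SVP//B3LYP-D3(BJ)/def2-SVP in the gas phase. As for the shift, set against B3LYP-D3(BJ)/def2-SVP, B3LYP/def2-SVP//B3LYP-D3(BJ)/def2-SVP raises the barrier, counted from the separated molecules, by 9.8 kcal/mol, both in electronic energy in the gas phase. Across the step we note a reaction energy in electronic energy between the separate, relaxed molecules of the two sides at B3LYP/def2-SVP//B3LYP-D3(BJ)/def2-SVP in the gas phase that comes to 0.1 kcal/mol.

Next on the board is a barrier of 15.2 kcal/mol in electronic energy above the separated molecules at ωB97X-D/def2-SVP//B3LYP-D3(BJ)/def2-SVP in the gas phase. Set against B3LYP-D3(BJ)/def2-SVP, ωB97X-D/def2-SVP//B3LYP-D3(BJ)/def2-SVP raises the barrier, counted from the separated molecules, by 1.6 kcal/mol, both in electronic energy in the gas phase. Below it we write a barrier of 18.6 kcal/mol in electronic energy above the separated molecules at ωB97X-D/def2-TZVP//B3LYP-D3(BJ)/def2-SVP in the gas phase, and set against B3LYP-D3(BJ)/def2-SVP, ωB97X-D/def2-TZVP//B3LYP-D3(BJ)/def2-SVP raises the barrier, counted from the separated molecules, by 4.9 kcal/mol, both in electronic energy in the gas phase.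

Then comes a barrier of 16.4 kcal/mol in electronic energy above the separated molecules at M06-2X/def2-TZVP//B3LYP-D3(BJ)/def2-SVP in the gas phase. Set against B3LYP-D3(BJ)/def2-SVP, M06-2X/def2-TZVP//B3LYP-D3(BJ)/def2-SVP raises the barrier, counted from the separated molecules, by 2.7 kcal/mol, both in electronic energy in the gas phase. The same single points yield a reaction energy in electronic energy between the separate, relaxed molecules of the two sides at M06-2X/def2-TZVP//B3LYP-D3(BJ)/def2-SVP in the gas phase that comes to -11.7 kcal/mol.

One line is left on the board, and it holds a barrier of 12.0 kcal/mol in electronic energy above the separated molecules at PBE0-D3(BJ)/def2-TZVP//B3LYP-D3(BJ)/def2-SVP in the gas phase. Set against B3LYP-D3(BJ)/def2-SVP, PBE0-D3(BJ)/def2-TZVP//B3LYP-D3(BJ)/def2-SVP lowers the barrier, counted from the separated molecules, by 1.6 kcal/mol, both in electronic energy in the gas phase.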